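The question is which bonds change when the sulfide `C[S:8]C1CC1` meets the peroxy acid `C[C:1](=[O:9])[O:2][OH:6]`, and how high the barrier of that step is.

The sulfur S8 carries two carbon groups, a methyl group and a cyclopropyl group, and the three-membered ring is joined to S8 through one of its carbons. S8 bears no oxygen and no hydrogen as drawn. In the peroxy acid, C1 carries a methyl group and the doubly bonded oxygen O9. C1 is also singly bonded to O2, O2 is singly bonded to O6, and O6 carries the hydrogen H6. Counting along this chain, C1, O2 and O6 stand between O9 and H6.

The reaction as drawn is `C[S:8]C1CC1.C[C:1](=[O:9])[O:2][OH:6]>>C[S@:8](C1CC1)=[O:6].C[C:1]([OH:9])=[O:2]`.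

Reading across the arrow, O6 ends up on sulfur: S8-O6 forms and O6-O2 breaks. On the right-hand side S8 carries three groups, namely the methyl group, the cyclopropyl group and O6, and this is the sulfoxide `C[S@@:8](=[O:6])C1CC1`. The hydrogen H6 stays behind on the acid fragment: O6-H6 breaks and H6-O9 forms. At C1 the two oxygens trade roles. O2-C1 rises to a double bond and C1-O9 drops to a single bond. The acid `C[C:1](=[O:2])[OH:9]` therefore has O9 as its hydroxyl oxygen and O2 as its carbonyl oxygen, the reverse of the roles drawn in the peroxy acid. Two bonds form and two break, and two others change order, all in the same step. The methyl group stays on C1, and the cyclopropyl ring stays intact as drawn.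

That leaves the height of the barrier for this oxygen transfer.

Energies are electronic, at B3LYP-D3(BJ)/def2-SVP; the barrier is counted from the complex of the two partners; each number in a solvent rests on single points at the gas-phase geometries and is set against the gas phase; 0.5 kcal/mol or less counts as about the same.

For this step the calculation finds a barrier of 11.9 kcal/mol in the gas phase.

Acetonitrile lowers the barrier by 2.6 kcal/mol in the conductor-like model and lowers it by 1.2 kcal/mol in SMD.

Toluene lowers the barrier by 1.3 kcal/mol in the conductor-like model and lowers it by 0.5 kcal/mol in SMD: the second counts as about the same as in the gas phase.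

Acetonitrile leaves the barrier 1.3 kcal/mol below where toluene leaves it, both in the conductor-like model.

Charges are IAO charges.

The named atoms are S8 of the sulfide and C1, O2, O6, O9 and H6 of the peroxy acid; at them S8-O6 and H6-O9 form, O6-H6 and O6-O2 break, O2-C1 rises to a double bond and C1-O9 drops to a single bond.

At the transition state the named atoms bear 0.65 e more charge, signs aside, than at the reactant end of the path.

In every 100 steps computed alike whose named atoms bear over 0.10 e more charge, signs aside, at the transition state, acetonitrile in the conductor-like model lowers the barrier in 73, raises it in 7 and leaves it about the same in 20: this step belongs to the 73 with the lower barrier; in SMD acetonitrile lowers this step's barrier.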